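In `O=c1o[cH:2][c:4](C(F)(F)F)[cH:1][cH:9]1.C[C:7]#[C:3]Br>>C[C:7]1=[C:3](Br)[C@@H:9]2C(=O)O[C@H:2]1[C:4](C(F)(F)F)=[CH:1]2` the bonds that have to be made are C9-C3 and C2-C7, and the bonds that have to give up order are C4-C2, C9-C1 and C3-C7. As drawn, from left to right, this step is a Diels-Alder reaction of a 2-pyrone with an alkyne. The pyrone `O=c1[cH:9][cH:1][c:4](C(F)(F)F)[cH:2]o1` is a six-membered ring of five carbon atoms and one oxygen atom, and one of these carbons carries the carbonyl oxygen. The other four ring carbons run in the sequence C2, C4, C1, C9, and the two ends of this chain are the atoms that take the new bonds. C2 bears a hydrogen and is bonded to the ring oxygen. C9 also bears a hydrogen and is bonded to the carbonyl carbon. Between them, C4 is bonded to C2 and bears the trifluoromethyl group, and C1 bears a hydrogen and is bonded to C9. The alkyne `C[C:7]#[C:3]Br` brings two reacting carbons: C3 bears the bromine and C7 bears the methyl group. As drawn, the bromine-bearing C3 bonds to C9, beside the carbonyl carbon, and the methyl-bearing C7 bonds to C2, beside the ring oxygen and beside the carbon with the trifluoromethyl group. Within the pyrone, C4-C2 drops to a single bond, C9-C1 drops to a single bond, and C1-C4 rises to a double bond. The triple bond C3-C7 becomes a double bond. None of the drawn bonds is lost outright, and the ring oxygen stays bonded to both of its carbon neighbours. In the product `C[C:7]1=[C:3](Br)[C@H:9]2[CH:1]=[C:4](C(F)(F)F)[C@@H:2]1OC2=O`, C9 and C2 are bridgeheads, each bearing one hydrogen. Three bridges of two atoms each join them: C3 and C7 with the bromine and the methyl group, C1 and C4 with the trifluoromethyl group, and the carbonyl carbon with the ring oxygen. Energies are electronic, at B3LYP-D3(BJ)/def2-SVP in the gas phase, counted from the complex of the two partners; how far a bond has come means the share made of its change in Wiberg bond order between the path's two ends. 25.8 kcal/mol up to the saddle point, -36.3 kcal/mol from end to end of the path. The saddle point in numbers: C9-C3 2.32 Å (bond order 0.28) and C2-C7 2.22 Å (bond order 0.32). 31%: so far, on the mean, the two forming bonds have come at the saddle point; over 157 steps of the class, computed alike, the median is 33%, and the middle eight tenths run from 31% to 35%: this step lies at the lower edge of that span, within a point of its end. Cut in two at their median reaction energy, -31.9 kcal/mol, these steps part so: the more downhill half has its saddle points at a median of 32%, the other half at 34%: in this class the bonds have come less far at the saddle points of the more downhill steps; this step is of the more downhill half. From class to class: of the 154 classes computed alike, the third whose median reaction energies are the most downhill (-108.0 kcal/mol to -35.0 kcal/mol) has its classes' saddle points at a median of 26%, the middle third 39%, the third at the uphill end (-10.0 kcal/mol to +38.3 kcal/mol) 51%; this step's class, at -31.9 kcal/mol, is of the middle third; for related steps textbooks know this direction, the more downhill the earlier the saddle point, as the Hammond postulate. Within 2 points of the median of this step's class: there lie eight of ten or more of its steps, and so much a next step of the class has to allow for; less far the more downhill that next step is.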